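Look at what the reacting atoms carry in `CC/[C:6](=[N:9]\C)[C:3](C)=[N+:8]=[N-:1]>>CC[c:6]1[n:9](C)[n:1][n:8][c:3]1C`: an ethyl group sits on C6, a methyl group on C3, and another methyl group on N9. The step drawn here, read from left to right, is a ring closure of an alpha-diazoimine to a 1,2,3-triazole.

Let us read the left-hand side atom by atom. What is `CC/[C:6](=[N:9]\C)[C:3](C)=[N+:8]=[N-:1]`? It is an open chain with two unsaturated units joined to each other. At one end you have the imine unit, with C6 doubly bonded to N9. C3 is the neighbour of C6, and it carries the diazo group, whose inner nitrogen is N8 and whose terminal nitrogen is N1. As drawn, N8 bears a formal positive charge and N1 a formal negative one. C6 and C3 are linked by a single bond in this drawing. What do the two terminal atoms of the reacting chain carry? N9 has its methyl group, and N1 has no group at all. N8 carries no group either. None of the reacting atoms bears a hydrogen, and every substituent on them is an alkyl group.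

Now turn to the right-hand side. The product `CC[c:6]1[c:3](C)[n:8][n:1][n:9]1C` has a five-membered ring made of three nitrogens and two carbons, and as drawn it has no formal charges. Which new bond do you need to get there? N9-N1 forms, and that is the one bond the drawing adds. Does anything break? No bond breaks as drawn: every atom of the chain stays linked to its old neighbours, and the two ends of the chain are now joined. So walk around the ring: N9, N1, N8, C3, C6, and back to N9.

What happens to the double bonds? Write the ring with alternating double bonds and you can read it off. N9-C6 and C3-N8 each drop to a single bond, and C6-C3 gains double-bond character. N8-N1 remains a bond of the ring. The groups stay where they were: the ethyl group on C6, the methyl group on C3, and the methyl group on N9, which now has three neighbours: that methyl group, C6 and N1.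

How far a bond has come means the share that it has made of its change in Wiberg bond order between the path's two ends; energies are electronic, at B3LYP-D3(BJ)/def2-SVP, in the gas phase, counted from the minimum at the reactant end of the path. This step's barrier is 5.0 kcal/mol and its reaction energy -28.7 kcal/mol. At the saddle point N9-N1 measures 2.37 Å (bond order 0.25). The forming bond has come 16% of its way at the saddle point; the 54 steps of its class computed alike show a median of 20%, eight of ten between 16% and 23%: this step lies at the lower edge of that span, within a point of its end. Up to a reaction energy of -22.4 kcal/mol, their median, these steps make up the more downhill half, with saddle points at a median of 19%; the other half at 21%: in this class the bonds have come less far at the saddle points of the more downhill steps; this step is of the more downhill half. Its class beside two others computed alike, in the order of their median reaction energies; each gives that median and the median of how far the bonds have come at the saddle points: 120 steps of the kind an epoxidation of an alkene by a peracid (the Prilezhaev reaction): -52.6 kcal/mol, 28%; this step's own class, 54 steps: -22.4 kcal/mol, 20%; 34 steps of the kind a Nazarov cyclisation: -2.8 kcal/mol, 45%. Eight of ten or more of the steps of this step's class keep within 4 points of its median; allow for as much on a next step of the class; less far the more downhill that next step is.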